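The part that moves in both cases is the bond joining a carbonyl carbon to a ring nitrogen, and the two drawings share that unit. In `N(CC1CC1)c1nccc(-c2nc(C(Nc3cn(nc3[C:4](=[O:1])[N:5]3[CH2:3][C@H](N(C)C)[C@H]([CH2:2]3)O)C)=O)ccc2)c1`, molecule A, this bond is C4-N5. C4 holds O1 and a carbon of a methylated pyrazole ring, while N5 sits in a pyrrolidine ring between C2 and C3. C2 neighbours the ring carbon with the hydroxy group, and C3 neighbours the ring carbon with the dimethylamino group. In `C1[CH2:6][N:11]([CH2:7]CCC1)[C:8]([C@H:9](SCc1nc(N)nc(Nc2ccc(C)cc2)n1)C)=[O:10]`, molecule B, the bond is C8-N11. C8 holds O10 and C9, an open-chain carbon with a methyl group and a sulfur atom, while N11 sits in an azepane ring between C6 and C7. That ring bears no substituent.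

In each the step is a rotation about the carbon-nitrogen bond of a tertiary amide. Each nitrogen holds two ring methylene carbons and the carbonyl carbon; the differences lie in the aromatic or saturated carbon on the carbonyl and in the ring around the nitrogen. The source of energies and geometries is OrbMol v2 (a neural network potential). Each path is followed through three points: before the turn, at the saddle point and after the turn.

Before the turn C2 of molecule A stands on the side of O1, and after the turn C3 does. At the transition state C4-N5 of molecule A comes to 1.42 Å; it is 1.35 Å before the turn and 1.35 Å after the turn. The measure is gas-phase electronic energy, from the starting form. The path takes a climb of 15.0 kcal/mol to the saddle point for molecule A. Each barrier comes from one starting conformer only. End minus start of molecule A is 0.1 kcal/mol, too little to call one the lower.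

C6 and C7 of molecule B trade places: C6 is on the side of O10 before the turn, C7 after the turn. C8-N11 of molecule B moves from 1.36 Å through 1.44 Å at the saddle to 1.36 Å. C9-C8 of molecule B turns as well on the way. The azepane amide requires a barrier of 20.1 kcal/mol for molecule B. The end minus the start of molecule B is 0.9 kcal/mol, too little to call one the lower.

OrbMol v2 imitates ωB97M-V/def2-TZVPD. Both paths were treated in the same way. One saddle point was computed for each molecule, and more may exist. The two barriers can now stand side by side. From molecule A to molecule B the barrier goes up by 5.1 kcal/mol. The pyrazole ring on C4 and the open chain on C8 belong to that comparison, as do the pyrrolidine and azepane rings. These are different molecules, so a gap in barrier need not come from the axis alone.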